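`[CH2:9]=[CH:7][CH:6]=[CH2:4].O=C1OC[CH:8]=[CH:3]1`

Two carbon-carbon bonds have to be made in this step: C9-C3 forms and C4-C8 forms. No bond is broken outright. The partners are the diene `C=CC=C`, written with labels as `[CH2:9]=[CH:7][CH:6]=[CH2:4]`, and the unsaturated five-membered lactone `O=C1C=CCO1`, written with labels as `O=C1OC[CH:8]=[CH:3]1`. C9 and C4 are the two methylene ends of the diene; C3 and C8 are the two alkene carbons of the lactone, C3 standing next to the carbonyl carbon and C8 next to the ring methylene group. As the structures are drawn, C9-C7 drops to a single bond, C6-C4 drops to a single bond and C3-C8 drops to a single bond, while C7-C6 rises to a double bond. The product `O=C1OC[C@@H:8]2[CH2:4][CH:6]=[CH:7][CH2:9][C@H:3]12` is bicyclic, a new cyclohexene joined to the lactone along C3-C8.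

At the saddle point the reacting atoms C9, C7, C6, C4, C8 and C3 form a ring of six atoms, and the approach located is the endo one. The saddle point and the minima on both sides of it were optimised at B3LYP-D3(BJ)/def2-SVP in the gas phase; each of the remaining levels enters as a single point on those structures.

What this case can show is limited to one matter. How high is the barrier at the level of the geometries? What does each of the other three levels give for the same set of structures? By how much, and in which direction, does each differ from the geometry's own level? A convention is needed before any energy is quoted: unless something else is named, an energy here is an electronic energy at B3LYP-D3(BJ)/def2-SVP in the gas phase, and a barrier is counted from the separated molecules.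

For the barriers, keeping the structures of the saddle point and of the minima on both sides as B3LYP-D3(BJ)/def2-SVP gave them, the barrier in electronic energy above the separated molecules in the gas phase is 13.4 kcal/mol at B3LYP-D3(BJ)/def2-SVP, 15.3 kcal/mol at M06-2X/6-31G(d), 11.6 kcal/mol at PBE0-D3(BJ)/def2-SVP and 17.1 kcal/mol at ωB97X-D/def2-SVP.

The reaction energies are a separate matter. The geometry's own level yields a reaction energy of -43.9 kcal/mol in electronic energy between the separate, relaxed molecules of the two sides at B3LYP-D3(BJ)/def2-SVP in the gas phase. The second level in the series returns a reaction energy of -48.8 kcal/mol in electronic energy between the separate, relaxed molecules of the two sides at M06-2X/6-31G(d)//B3LYP-D3(BJ)/def2-SVP in the gas phase. From the third comes a reaction energy of -54.0 kcal/mol in electronic energy between the separate, relaxed molecules of the two sides at PBE0-D3(BJ)/def2-SVP//B3LYP-D3(BJ)/def2-SVP in the gas phase. The fourth furnishes a reaction energy of -51.6 kcal/mol in electronic energy between the separate, relaxed molecules of the two sides at ωB97X-D/def2-SVP//B3LYP-D3(BJ)/def2-SVP in the gas phase.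

There remain the shifts of the barrier against the level of the geometries, taken in the same order of levels. In electronic energy in the gas phase, the change from B3LYP-D3(BJ)/def2-SVP to M06-2X/6-31G(d)//B3LYP-D3(BJ)/def2-SVP raises the barrier, counted from the separated molecules, by 1.9 kcal/mol. In electronic energy in the gas phase, the change from B3LYP-D3(BJ)/def2-SVP to PBE0-D3(BJ)/def2-SVP//B3LYP-D3(BJ)/def2-SVP lowers the barrier, counted from the separated molecules, by 1.7 kcal/mol. For the fourth level of the series, in electronic energy in the gas phase, the change from B3LYP-D3(BJ)/def2-SVP to ωB97X-D/def2-SVP//B3LYP-D3(BJ)/def2-SVP raises the barrier, counted from the separated molecules, by 3.7 kcal/mol.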